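What has to happen to the bonds in `COCc1ccc([CH2:2][c:6]2[n:9][o:5][c:8](=O)[o:3]2)cc1>>COCc1ccc([CH2:2][N:9]=[C:6]=[O:3])cc1.O=[C:8]=[O:5]`, and how high is the barrier for that step?

C2-N9 has to form, and C2-C6, N9-O5 and C8-O3 have to break, while C6-O3 and O5-C8 each rise to a double bond. The step drawn here, read from left to right, is a loss of carbon dioxide from a dioxazolone to an isocyanate (the Lossen type). Let us go through the reactant patiently, from the outside inward. It has a benzene ring with two substituents set opposite each other. One of them is a methoxymethyl group, and none of its bonds changes in this step. The other is the methylene carbon C2, which links the benzene ring to C6 of a five-membered ring. That ring runs from C6 to N9, O5, C8 and O3 and back to C6, so it holds two carbons, one nitrogen and two oxygens. C6 bears C2 and no hydrogen. N9 has no substituent: its two neighbours are C6 and O5. C8 stands between O5 and O3 and also bears a carbonyl oxygen outside the ring, which carries no label and stays on C8 throughout. C2 has two hydrogens, and it keeps them along with its bond to the benzene ring. As drawn, the five-membered ring opens and falls into two molecules. What is new in the larger fragment is the isocyanate group on C2, attached through N9 and ending in O3. What is new in the other is carbon dioxide, with C8 bearing O5 and the carbonyl oxygen.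

Electronic energies in the gas phase, barriers from the reactant at its lowest located minimum; both levels on geometries from B3LYP-D3(BJ)/def2-SVP. At M06-2X/def2-TZVP this step's barrier is 45.6 kcal/mol, at ωB97M-V/def2-TZVP 42.0 kcal/mol: a move by -3.6 kcal/mol. The 132 steps of its class computed alike show -4.2 kcal/mol in the median for that change, eight of ten between -4.8 kcal/mol and -3.6 kcal/mol: this step lies at the upper edge of that span. The barrier at M06-2X/def2-TZVP with the class's median added came within 0.6 kcal/mol of the barrier at ωB97M-V/def2-TZVP in eight of ten or more of these steps: allow for as much on a next step of the class. Tried on this step: 41.4 kcal/mol expected, 42.0 kcal/mol found at ωB97M-V/def2-TZVP: off by 0.6 kcal/mol, inside the allowance.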